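Read as drawn, the aldehyde `Cl[C:2](=[CH2:1])[CH:4]=[O:3]` carries a chlorine on C2, which stands between the methylene carbon C1 and the formyl carbon C4 with its oxygen O3. In the second molecule, `C1CO[CH:6]=[CH:9]C1`, the ring oxygen is attached to C6, and C9 is the other carbon of the double bond. Two bonds form, C1-C9 and O3-C6, and the product `Cl[C:2]1=[CH:4][O:3][C@@H:6]2OCCC[C@@H:9]2[CH2:1]1` holds a new six-membered ring joined to the old one along C6 and C9. C1-C2 drops to a single bond, C2-C4 rises to a double bond, C4-O3 drops to a single bond, and C9-C6 drops to a single bond. At the transition state the reacting atoms form a ring of six atoms, in the endo shape.

The forecaster reasoned that the chlorine and the formyl group make the four-atom partner poor in electrons, and that the ring oxygen makes the other partner rich in them. It reasoned that charge transfer between such partners should ease the cost of distorting both, and that the climb should therefore be fairly easy. The forecaster thought that the chlorine would help only to a limited degree. For the reaction energy the forecaster argued that turning two pi bonds into two sigma bonds should release energy, but that the strong carbonyl pi bond given up would trim the gain.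

On conventions, energies are given in electronic energy at ωB97M-V/def2-TZVP//B3LYP-D3(BJ)/def2-SVP in the gas phase, unless something else is named, and a barrier is counted from the separated molecules. The calculation places the saddle point at a barrier in electronic energy above the separated molecules at ωB97M-V/def2-TZVP//B3LYP-D3(BJ)/def2-SVP in the gas phase that comes to 21.1 kcal/mol. The blind forecast of 17.0 kcal/mol for the barrier in electronic energy above the separated molecules at ωB97M-V/def2-TZVP//B3LYP-D3(BJ)/def2-SVP in the gas phase came out 4.1 kcal/mol too low. The product side enters with a -35.0 kcal/mol reaction energy in electronic energy between the separate, relaxed molecules of the two sides at ωB97M-V/def2-TZVP//B3LYP-D3(BJ)/def2-SVP in the gas phase. As to that quantity, the blind forecast of -23.0 kcal/mol for the reaction energy in electronic energy between the separate, relaxed molecules of the two sides at ωB97M-V/def2-TZVP//B3LYP-D3(BJ)/def2-SVP in the gas phase came out 12.0 kcal/mol too high.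

The same saddle point can also be referred to the complex that the two molecules form, and this yields a barrier in electronic energy above the complex of the two partners at ωB97M-V/def2-TZVP//B3LYP-D3(BJ)/def2-SVP in the gas phase that comes to 27.1 kcal/mol.

A further variable is the level of theory applied to fixed geometries: with the saddle point and the minima on both sides kept as optimised at B3LYP-D3(BJ)/def2-SVP, the barrier in electronic energy above the separated molecules in the gas phase comes to 12.8 kcal/mol at B3LYP-D3(BJ)/def2-SVP, 17.5 kcal/mol at M06-2X/6-31G(d), 16.5 kcal/mol at ωB97X-D/def2-SVP, 20.2 kcal/mol at ωB97X-D/def2-TZVP and 21.1 kcal/mol at ωB97M-V/def2-TZVP. Against the geometry's own level, going from B3LYP-D3(BJ)/def2-SVP to ωB97X-D/def2-TZVP//B3LYP-D3(BJ)/def2-SVP, in electronic energy in the gas phase, raises the barrier, counted from the separated molecules, by 7.4 kcal/mol.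

The continuum models come next. For acetonitrile, going from the gas phase to the SMD (solvation model based on density) continuum model of acetonitrile at B3LYP-D3(BJ)/def2-SVP, in electronic energy, lowers the barrier, counted from the separated molecules, by 2.4 kcal/mol. For toluene, going from the gas phase to the SMD (solvation model based on density) continuum model of toluene at B3LYP-D3(BJ)/def2-SVP, in electronic energy, moves the barrier, counted from the separated molecules, by 0.6 kcal/mol, which counts as about the same.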